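Let us start with what is on the board, `CO[C:6](=[CH2:3])[O:4][CH2:7][C:2](C(C)C)=[CH2:5]`. C6 carries a methoxy group and is double-bonded to C3, a bare methylene end. C6 is also joined to O4, and O4 is joined to C7, a methylene. C7 is joined to C2, which bears the isopropyl group and is double-bonded to C5, the other bare methylene end. So C3, C5 and C7 have nothing on them but hydrogen. The only groups stand on C6 and C2, the central atoms of two three-atom fragments: C3, C6 and O4 on one side, C7, C2 and C5 on the other.

Reading reactant against product, C3-C5 forms and O4-C7 breaks. C6-O4 rises to a double bond and C7-C2 rises to a double bond, while C3-C6 drops to a single bond and C2-C5 drops to a single bond. One bond forms and one breaks. What we end up with is `C=C(CCC(=O)OC)C(C)C`, a methyl ester with the isopropyl group on a terminal alkene.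

So where is the fork? The two paths make and break the very same bonds. In both, the reacting atoms form a ring of six atoms at the transition state, and the paths go by the shape of that ring, chair and boat.

From the structures alone, what should separate the two shapes? The forecaster reasoned that the bare C3, C5 and C7 would put nothing in an eclipsed or axial spot. It judged that any preference would come from the six-atom ring itself. The chair was thought to stagger the two three-atom fragments. The boat would bring C6 and C2 into closer contact, with eclipsed bonds along the ring. The isopropyl group on C2 should lean toward the opposite terminus more in the boat. The forecaster expected that the chair path would have the lower barrier, and that the gap would be the usual one for open-chain systems of this kind.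

Energies are given in electronic energy at ωB97M-V/def2-TZVP//B3LYP-D3(BJ)/def2-SVP in the gas phase, unless something else is named, and a barrier is counted from the reactant at its lowest located minimum. The blind forecast that the chair path would have the lower barrier holds: the barrier in electronic energy above the reactant at its lowest located minimum at ωB97M-V/def2-TZVP//B3LYP-D3(BJ)/def2-SVP in the gas phase on the chair path, 26.0 kcal/mol, is lower than that on the boat path, 28.6 kcal/mol. On the size of the gap, the blind forecast of 5.0 kcal/mol for the gap by which the chair path would lie below the other, both barriers taken in electronic energy above the reactant at its lowest located minimum at ωB97M-V/def2-TZVP//B3LYP-D3(BJ)/def2-SVP in the gas phase, came out 2.4 kcal/mol too large.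

Set side by side, the barrier in electronic energy above the reactant at its lowest located minimum at ωB97M-V/def2-TZVP//B3LYP-D3(BJ)/def2-SVP in the gas phase of the boat path lies 2.6 kcal/mol above that of the chair path. With both saddle points on the board, the chair path is favoured over the boat path, of the paths computed.

Now the product side. Each path ends at the same drawn structure, and the reaction energy in electronic energy between the separate, relaxed molecules of the two sides at ωB97M-V/def2-TZVP//B3LYP-D3(BJ)/def2-SVP in the gas phase on the chair path, -35.9 kcal/mol, and that on the boat path, -35.9 kcal/mol, are about the same.

One convention comes in here: the bond orders are of Wiberg's kind, in the IAO basis, at B3LYP-D3(BJ)/def2-SVP. Where along each path do the saddle points sit? The transition state is early in both paths. Next we compare the overall progress of the two shapes. The two paths are about the same in the mean share of their change in bond order that the two forming and breaking bonds have made, the share of its change in bond order that C3-C5 has made and the share of its change in bond order that O4-C7 has made, all at the transition state.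

We keep the two ring bonds on the board, C3-C5 and O4-C7, and read each shape in turn. At the chair transition state, O4-C7 is further along than C3-C5. Turning to the other shape, at the boat transition state, C3-C5 is less advanced than O4-C7. How evenly do the two bonds move? One number for each shape puts them on a single scale: the synchronicity at the boat transition state, 0.63, is smaller than that at the chair transition state, 0.70.

The same two saddle points can also be read at the level that produced their geometries. The barrier in electronic energy above the reactant at its lowest located minimum at B3LYP-D3(BJ)/def2-SVP in the gas phase on the boat path, 22.5 kcal/mol, is higher than that on the chair path, 21.1 kcal/mol.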